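Notes to self on this one: `C/[N+:1]([O-:3])=[CH:4]/c1ccccc1F.C1[CH:9]=[CH:2]1>>C[N:1]1[O:3][C@H:2]2C[C@H:9]2[C@H:4]1c1ccccc1F`. The step drawn here, read from left to right, is a 1,3-dipolar cycloaddition of a nitrone to an alkene.

Two bonds have to be made: C4-C9 and O3-C2. Two drawn double bonds are involved as well: C4-N1 drops to a single bond, and C9-C2 drops to a single bond. N1-O3 is drawn as a single bond on both sides of the arrow. Nothing on the drawing breaks outright.

The left molecule is the nitrone. N1 carries a methyl group, O3 and the double bond to C4, with a formal plus charge on N1 and a formal minus charge on O3. C4 carries one hydrogen and a benzene ring with a fluorine on the ortho carbon. C4 and O3 are the two ends of the three-atom unit C4, N1, O3.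

The right molecule is cyclopropene, a ring of three carbons. C2 and C9 share the double bond, each carries one hydrogen, and an unlabelled methylene carbon closes the ring. As drawn, C2 and C9 have the same substituents, and the labels are what tell them apart: C9 is the carbon that meets C4, and C2 is the carbon that meets O3.

At the saddle point the reacting atoms form a ring of five atoms, and the shape is exo.

New in the product is a ring of five atoms, N1, O3, C2, C9 and C4, fused to the three-membered ring along C2-C9. The formal charges are gone. C2 now bears O3, C9 bears C4, and C2, C9 and C4 are stereocentres as drawn.

Gas phase, electronic energies, barriers from the separated molecules; the geometries come from B3LYP-D3(BJ)/def2-SVP. The barrier of this step: 9.8 kcal/mol at M06-2X/def2-TZVP; 8.4 kcal/mol at ωB97M-V/def2-TZVP; the move, -1.4 kcal/mol. That move has a median of -0.7 kcal/mol in its class (299 steps computed alike) and runs from -1.3 kcal/mol to -0.2 kcal/mol in eight of ten: this step lies under the lower end of that span. The barrier at M06-2X/def2-TZVP with the class's median added came within 0.6 kcal/mol of the barrier at ωB97M-V/def2-TZVP in eight of ten or more of these steps: allow for as much on a next step of the class. For this step the sum did not come within the allowance: 9.1 kcal/mol, 0.7 kcal/mol from its barrier at ωB97M-V/def2-TZVP; without the median added the miss is 1.4 kcal/mol; this step is itself among the 299 steps counted.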